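Question: what does "the barrier" of the rearrangement `CCC(=O)[C@@:8](C)([CH2:9][CH:4]=[CH2:7])[CH:3]=[CH2:1]>>CCC(=O)/[C:8](C)=[CH:3]/[CH2:1][CH2:7][CH:4]=[CH2:9]` mean, and how high does it come out under each way of quoting it?

Begin with the drawn structures. C8 carries four carbon groups: a methyl group, the propanoyl group, the vinyl arm that starts at C3 and the allyl arm that starts at C9. C1 and C7 are the two terminal alkene carbons. C7-C1 forms and C9-C8 breaks. C8-C3 rises to a double bond and C3-C1 drops to a single bond. C4-C9 rises to a double bond and C7-C4 drops to a single bond. At the transition state the reacting atoms form a ring of six atoms, in the boat shape, with the propanoyl carbonyl group s-trans to the forming C8-C3 double bond. In the product the double bond at C8 stands next to the carbonyl group.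

The forecaster reasoned that the new double bond would be conjugated with the carbonyl group and would carry three carbon substituents, so the product should lie clearly below the reactant. The forecaster thought that the acyl and methyl groups on C8 would stabilise radical-like character there and so ease the passage. It reasoned that the boat arrangement should cost extra through eclipsing and repulsion between the two allyl parts.

Now the energies need a convention: what follows is electronic energy at ωB97M-V/def2-TZVP on geometries from B3LYP-D3(BJ)/def2-SVP in the gas phase wherever nothing else is named, with each barrier counted from the reactant at its lowest located minimum. For this saddle point the calculation finds a barrier of 43.0 kcal/mol in electronic energy above the reactant at its lowest located minimum at ωB97M-V/def2-TZVP//B3LYP-D3(BJ)/def2-SVP in the gas phase. The blind forecast of 35.0 kcal/mol for the barrier in electronic energy above the reactant at its lowest located minimum at ωB97M-V/def2-TZVP//B3LYP-D3(BJ)/def2-SVP in the gas phase came out 8.0 kcal/mol too low. For the balance between the two sides the result is a -3.7 kcal/mol reaction energy in electronic energy between the separate, relaxed molecules of the two sides at ωB97M-V/def2-TZVP//B3LYP-D3(BJ)/def2-SVP in the gas phase. On that quantity, the blind forecast of -14.0 kcal/mol for the reaction energy in electronic energy between the separate, relaxed molecules of the two sides at ωB97M-V/def2-TZVP//B3LYP-D3(BJ)/def2-SVP in the gas phase came out 10.3 kcal/mol too low.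

The starting point of the count comes next. Counting from the other zero yields a barrier of 41.9 kcal/mol in electronic energy above the minimum at the reactant end of the path at ωB97M-V/def2-TZVP//B3LYP-D3(BJ)/def2-SVP in the gas phase.

Then the level of theory: with the saddle point and the minima on both sides kept as optimised at B3LYP-D3(BJ)/def2-SVP, the barrier in electronic energy above the reactant at its lowest located minimum in the gas phase comes to 33.3 kcal/mol at B3LYP-D3(BJ)/def2-SVP, 35.4 kcal/mol at B3LYP/6-31G(d), 40.8 kcal/mol at M06-2X/6-311+G(d,p), 36.0 kcal/mol at PBE0-D3(BJ)/def2-TZVP and 43.0 kcal/mol at ωB97M-V/def2-TZVP. Against the geometry's own level, in electronic energy in the gas phase, the change from B3LYP-D3(BJ)/def2-SVP to B3LYP/6-31G(d)//B3LYP-D3(BJ)/def2-SVP raises the barrier, counted from the reactant at its lowest located minimum, by 2.2 kcal/mol. Likewise, in electronic energy in the gas phase, the change from B3LYP-D3(BJ)/def2-SVP to PBE0-D3(BJ)/def2-TZVP//B3LYP-D3(BJ)/def2-SVP raises the barrier, counted from the reactant at its lowest located minimum, by 2.7 kcal/mol. Further, in electronic energy in the gas phase, the change from B3LYP-D3(BJ)/def2-SVP to M06-2X/6-311+G(d,p)//B3LYP-D3(BJ)/def2-SVP raises the barrier, counted from the reactant at its lowest located minimum, by 7.5 kcal/mol.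

The medium closes the answer. Going from the gas phase to the SMD (solvation model based on density) continuum model of toluene at B3LYP-D3(BJ)/def2-SVP, in electronic energy, moves the barrier, counted from the reactant at its lowest located minimum, by 0.6 kcal/mol, which counts as about the same. Going from the gas phase to the SMD (solvation model based on density) continuum model of acetonitrile at B3LYP-D3(BJ)/def2-SVP, in electronic energy, lowers the barrier, counted from the reactant at its lowest located minimum, by 1.2 kcal/mol.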